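Look at the reactant, `N[CH2:8][CH:3](O)[N:9](O)[N:2]=[CH2:1]`, and read off what sits where. C1 is a terminal methylene carbon, doubly bonded to N2. N2 is bonded to N9, and N9 carries a hydroxyl group. N9 is also bonded to C3, which bears a hydroxyl group of its own. C3 is joined to C8, and C8 holds an amino group and the hydrogen H8.

Which bonds must change to give `O/[N:9]=[N:2]/[CH3:1]` and `N/[CH:8]=[CH:3]\O`? C1-H8 forms. H8-C8 breaks. N9-C3 breaks, and this cuts the molecule into its two products. In the drawings C3-C8 rises to a double bond, N9-N2 rises to a double bond, and C1-N2 drops to a single bond. Count the atoms involved: C1, N2, N9, C3, C8 and H8 make a ring of six atoms at the transition state.

What would you say from the structures alone? The forecaster reasoned that a cyclic shift of this kind leaves room for no intermediate, so it expected a single passage over one transition state. It reasoned that in fragmentations of this type the hydrogen transfer generally goes first, so the new bond to H8 should be made before the bond between nitrogen and carbon gives way. It expected a transition state roughly midway between the two ends in geometry. The forecaster thought the breaking bond weak, since its nitrogen bears a hydroxyl group and a second nitrogen and its carbon bears a hydroxyl group. It also reasoned that both products would be stabilized by conjugation, so the barrier should come out somewhat below what is usual for this type of reaction.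

Now walk the path. Two conventions come with us: barriers are counted from the minimum at the reactant end of the path; unless something else is named they are given in electronic energy, in the gas phase, at B3LYP-D3(BJ)/def2-SVP; and the bond orders are of Wiberg's kind, in the IAO basis.

Stop partway up the climb and look at the three bonds around H8 and C3. The calculation gives a point where, 25% into the stretch of the path in which the bonds change, the electronic energy at B3LYP-D3(BJ)/def2-SVP in the gas phase stands at 25.1 kcal/mol above the minimum at the reactant end of the path; C1-H8 is 1.84 Å long (bond order 0.08), H8-C8 is 1.11 Å long (0.84), N9-C3 is 1.86 Å long (0.68).

Where is the top? The calculation places it so that the transition state lies at 51% of the stretch of the path in which the bonds change. For the two bonds to H8, at the transition state, H8-C8 and C1-H8 are about equally far along. On the position: the blind forecast that the transition state would be central holds: judged by how far the bond changes have come, the transition state is central.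

How high is that top? The calculation gives a 36.1 kcal/mol barrier in electronic energy above the minimum at the reactant end of the path at B3LYP-D3(BJ)/def2-SVP in the gas phase. On the same geometries the second method gives a 43.9 kcal/mol barrier in electronic energy above the minimum at the reactant end of the path at ωB97M-V/def2-TZVP//B3LYP-D3(BJ)/def2-SVP in the gas phase. On the height: the blind forecast of 28.0 kcal/mol for the barrier in electronic energy above the minimum at the reactant end of the path at B3LYP-D3(BJ)/def2-SVP in the gas phase came out 8.1 kcal/mol too low.

Do the bonds change one by one? For each bond the calculation marks a midpoint: N9-C3 is half changed at 47% of the stretch of the path in which the bonds change, H8-C8 is half changed at 52% of that stretch, and C1-H8 is half changed at 53% of that stretch. On the sequence: the blind forecast that C1-H8 would change before N9-C3 along the path has the numbers leaning against it: they put N9-C3 ahead, though not by enough on every measure for a firm call.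

Now go to the product end and look at the same three distances once again. There, 99% into the stretch of the path in which the bonds change, the electronic energy at B3LYP-D3(BJ)/def2-SVP in the gas phase stands at 9.0 kcal/mol above the minimum at the reactant end of the path; C1-H8 is 1.09 Å long (bond order 0.90), H8-C8 is 2.09 Å long (0.03), N9-C3 is 2.34 Å long (0.08).

And the shape of the whole passage? On that: the blind forecast that the path would run in one stage holds: the path runs in one stage.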